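`CN(C)C(=O)C[N+:2]([B-:9](F)(F)[CH2:3][CH:6]=[CH2:7])=[CH2:5]`

Two bonds have to be dealt with here: a new carbon-carbon bond, C7-C5, has to be made, and the carbon-boron bond C3-B9 has to be broken, in this reaction as drawn: `CN(C)C(=O)C[N+:2]([B-:9](F)(F)[CH2:3][CH:6]=[CH2:7])=[CH2:5]>>CN(C)C(=O)C[N:2]([B:9](F)F)[CH2:5][CH2:7][CH:6]=[CH2:3]`. As drawn, from left to right, this step is a transfer of the allyl group from boron to the imine carbon within the adduct of an allylborane with an imine, over a ring of six, giving an aminoborane.

Start with the left-hand side. N2 carries the positive charge and a double bond to the methylene end C5. Next to it sits B9, carrying the negative charge, two fluorines and the allyl chain. That chain runs from C3 through C6 to the end carbon C7, with the double bond between C6 and C7. N2 also holds a methylene that leads to the dimethylamide group, and that part of the molecule stays as drawn on both sides of the arrow.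

Now walk around the atoms that take part: C5, N2, B9, C3, C6, C7, and back to C5 through the new bond. That is a ring of six, and the transition state the calculation locates over it is a chair.

The right-hand side also asks for changes in other bonds. C6-C3 rises to a double bond, C7-C6 drops to a single bond and N2-C5 drops to a single bond. Both formal charges are gone on that side. The allyl chain has moved its point of attachment: it was held on B9 through C3, and it is now held on C5 through C7. The drawing leaves the energies open, and those are what a chemist wants to know.

Unless the sentence names something else, read every energy as electronic energy at B3LYP-D3(BJ)/def2-SVP in the gas phase and every barrier as measured from the minimum at the reactant end of the path. Also, by bond order is meant the Wiberg bond order in the IAO basis, by charge the IAO charge.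

In the calculation, the atoms to watch are C7, C5, C3 and B9: at 2% of the stretch of the path in which the bonds change, the electronic energy at B3LYP-D3(BJ)/def2-SVP in the gas phase is 1.0 kcal/mol above the minimum at the reactant end of the path, with C7-C5 at 2.73 Å (bond order 0.10), C3-B9 at 1.66 Å (0.81).

Where does the transition state lie? The transition state is reached at 37% of the stretch of the path in which the bonds change.

How high is that point? The climb there comes out as a 4.2 kcal/mol barrier at B3LYP-D3(BJ)/def2-SVP in the gas phase, in electronic energy, above the minimum at the reactant end of the path. Beside it stands a 6.9 kcal/mol barrier at ωB97M-V/def2-TZVP//B3LYP-D3(BJ)/def2-SVP in the gas phase, in electronic energy, above the minimum at the reactant end of the path.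

Is that transition state early or late? Early or late is judged here by the bond orders: on average the two forming and breaking bonds have come 34% of their way at the transition state (early under 40%, late over 60%), which makes it early; the place on the way, in per cent of the stretch, is a second measure. Along the path the bonds change in one stage.

Back to the atoms C7, C5, C3 and B9: at 52% of the stretch of the path in which the bonds change, the electronic energy at B3LYP-D3(BJ)/def2-SVP in the gas phase is 0.7 kcal/mol above the minimum at the reactant end of the path, with C7-C5 at 1.87 Å (bond order 0.69), C3-B9 at 1.91 Å (0.45).

The point at 52% of that stretch is not the path's end: its energy stands 24.4 kcal/mol above the minimum at the product end of the path. For the step as drawn, the calculation gives a -23.7 kcal/mol reaction energy at B3LYP-D3(BJ)/def2-SVP in the gas phase, in electronic energy, between the minima at the two ends of the path.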